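The bonds to be made and broken go by the atom labels in this scheme: `O=c1o[cH:5][c:2](C(F)(F)F)[cH:4][cH:6]1.O=[N+]([O-])c1ccc([C:9]#[CH:7])cc1>>O=C1O[C@H:5]2[C:2](C(F)(F)F)=[CH:4][C@@H:6]1[CH:7]=[C:9]2c1ccc([N+](=O)[O-])cc1`. The step drawn here, read from left to right, is a Diels-Alder reaction of a 2-pyrone with an alkyne. Two bonds have to be made, C6-C7 and C5-C9, none is broken outright, and four others change order. One molecule, `O=c1[cH:6][cH:4][c:2](C(F)(F)F)[cH:5]o1`, is the pyrone: a six-membered ring of five carbons and one oxygen, with a carbonyl group on a ring carbon bonded to that oxygen. The ring oxygen is also bonded to C5, which bears a hydrogen. C5 is bonded to C2, which bears the trifluoromethyl group. C2 is bonded to C4 and C4 to C6, each of these two bearing a hydrogen, and C6 is bonded to the carbonyl carbon. C5 and C6 stand across the ring from each other. The other molecule, `[CH:7]#[C:9]c1ccc([N+](=O)[O-])cc1`, is a terminal alkyne on a benzene ring: C7 bears a hydrogen, C9 bears the ring, and a nitro group stands at the para position of that ring. C5 bonds to C9, the alkyne carbon with the ring on it, and C6 bonds to C7, the alkyne carbon with the hydrogen. In the pyrone as drawn, C2-C5 and C6-C4 are double bonds and C4-C2 is a single bond. C2-C5 drops to a single bond, C6-C4 drops to a single bond, and C4-C2 rises to a double bond. The triple bond C7-C9 drops to a double bond. The product, `O=C1O[C@@H:5]2[C:9](c3ccc([N+](=O)[O-])cc3)=[CH:7][C@H:6]1[CH:4]=[C:2]2C(F)(F)F`, holds a new six-membered ring of carbons alone, made of C5, C2, C4, C6, C7 and C9, and the ring oxygen and carbonyl carbon now form a lactone bridge between C5 and C6. Each of C5 and C6 now bears one hydrogen and three ring bonds, while the two double bonds of the new ring carry the trifluoromethyl group on C2 and the nitrophenyl ring on C9. Counted from the separated molecules; in this class two molecules meet at the saddle point; all at B3LYP-D3(BJ)/def2-SVP in the gas phase, the geometries and harmonic frequencies too. Zero-point energy is what a molecule's vibrations keep at absolute zero; a barrier takes in its change from starting point to saddle point. The barrier goes from 17.2 kcal/mol in electronic energy to 17.8 kcal/mol with zero-point energy: by +0.6 kcal/mol. Over 157 counted reactions of the class: a median of +0.7 kcal/mol, +0.5 kcal/mol to +1.0 kcal/mol for four in five. What to try on a further reaction of the class: add 0.7 kcal/mol, allow a margin of 0.3 kcal/mol; at least four cases in five stayed inside that. Here: 17.2 kcal/mol plus 0.7 kcal/mol makes 17.9 kcal/mol, against 17.8 kcal/mol computed: 0.1 kcal/mol apart, inside the margin.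

How often such an estimate holds was counted on some computed cases of the class; for further cases it may hold less often.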